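The question is what barrier and what transition state belong to the step `C=[C:3](O)[CH2:6]/[C:7](N)=[CH:2]/C>>C=[C:3](O)[CH:2](C)[C:7](N)=[CH2:6]`. The forecaster could see the structures, the bonds that change, the level and the medium but no number of the calculation.

The drawing gives the connections. In the reactant, C3 carries the hydroxy group and a double bond to a methylene end, and a single bond joins it to the methylene carbon C6. C6 is bonded to C7, which bears the amino group and a double bond to C2, and C2 carries a methyl group. In the product, C3 is bonded to C2 and the double bond at C7 reaches C6. So C3-C2 forms, C6-C3 breaks, C6-C7 rises to a double bond and C7-C2 drops to a single bond.

The forecaster reasoned that C3 would move from one end of an allyl-like fragment to the other through a tight arrangement with poor orbital overlap. It thought the hydroxy group on C3 and the amino group on C7 would soften this by giving the transition state a push-pull character, mistakenly treating them as a donor-acceptor pair when both are π donors. The forecaster argued that a carbon-carbon single bond would still have to break with only partial compensation, so that the barrier should stay costly. The forecaster judged the bonding pattern to be nearly the same on both sides of the step. It expected a central transition state, with C3-C2 and C6-C3 both stretched and C3-C2 slightly the shorter of the two.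

Now the energies. The level is ωB97M-V/def2-TZVP//B3LYP-D3(BJ)/def2-SVP in the gas phase and the energies are given in electronic energy, unless something else is named; a barrier is counted from the minimum at the reactant end of the path. For the step as a whole the calculation gives a 0.4 kcal/mol reaction energy in electronic energy between the minima at the two ends of the path at ωB97M-V/def2-TZVP//B3LYP-D3(BJ)/def2-SVP in the gas phase. For the climb itself the computed value is a barrier of 81.6 kcal/mol in electronic energy above the minimum at the reactant end of the path at ωB97M-V/def2-TZVP//B3LYP-D3(BJ)/def2-SVP in the gas phase. The blind forecast of 38.0 kcal/mol for the barrier in electronic energy above the minimum at the reactant end of the path at ωB97M-V/def2-TZVP//B3LYP-D3(BJ)/def2-SVP in the gas phase came out 43.6 kcal/mol too low.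

Next comes the geometry. At the transition state the reacting atoms form a ring of four atoms. On the breaking bond, the optimised structures have C6-C3 at 1.51 Å at the reactant end of the path and C6-C3 at 1.60 Å at the transition state. The forecast of 2.25 Å for C6-C3 came out 0.65 Å too long. The new bond is C3-C2 at 1.51 Å at the product end of the path, and on the way there the saddle point has C3-C2 at 1.84 Å at the transition state. The forecast of 2.15 Å for C3-C2 came out 0.31 Å too long. C6-C3 at the transition state, 1.60 Å, is shorter than C3-C2, 1.84 Å. The forecast that C3-C2 would be slightly the shorter of the two does not hold.

How far have the bonds come? The charges are IAO charges and the bond orders are of Wiberg's kind, in the IAO basis, at B3LYP-D3(BJ)/def2-SVP. The saddle point carries a C3-C2 bond order of 0.57 at the transition state and a C6-C3 bond order of 0.84. The remaining two bonds of the ring stand at a C6-C7 bond order of 1.03 and a C7-C2 bond order of 1.19. C3-C2 has covered 58% of the way to its product bond order, and C6-C3 has covered 16% of the way to its product bond order. On average the two forming and breaking bonds stand at 37% of their change in bond order. Along the path the bonds change in one stage. The blind forecast that the transition state would be central does not hold: this is an early transition state.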